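`CO[C@@:6]1(C2CC2)[CH:1]=[CH:5][C:9]1=O>>CO/[C:6](C1CC1)=[CH:1]\[CH:5]=[C:9]=O`

`CO[C@@:6]1(C(C)C)[CH:1]=[CH:5][C:9]1=O>>CO/[C:6](C(C)C)=[CH:1]\[CH:5]=[C:9]=O`

The two reactions shown share their class: either one, taken from left to right as drawn, is an electrocyclic ring opening of a cyclobutenone to a vinylketene.

The cyclopropyl member carries a cyclopropyl group on C6 where the isopropyl member carries an isopropyl group, and that is the only change between the two structures. The left-hand side of each reaction is a cyclobutenone, a four-membered carbon ring with a ketone in it and one double bond in the ring. Reading round that ring, C6 is bonded to C1, C1 is double-bonded to C5, C5 is bonded to C9, the ketone carbon, and C9 is bonded to C6. C6 also holds the methoxy group. The right-hand side of each reaction is a vinylketene, an open chain that runs C6, C1, C5, C9, with the ketone oxygen on C9 at the end of the chain. The bond changes are the same in both members. The C9-C6 bond breaks, and the ring is gone. C1-C6 rises to a double bond, C5-C1 drops to a single bond, and C9-C5 rises to a double bond. The changed group stands directly on C6 on both sides: on the left-hand side C6 is the ring carbon at one end of the bond that breaks, and on the right-hand side it is the chain-end carbon of the new C1-C6 double bond.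

The four reaction energies are electronic energies, computed for the gas phase; either member's reaction energy is a difference between the reactant and the product, each at its lowest located minimum: right-hand side less left-hand side; the same structures, those optimised at B3LYP-D3(BJ)/def2-SVP, are used at both levels; a difference of 1.0 kcal/mol or less is too close to call; above that, the lower reaction energy is the more negative or less positive one.

At M06-2X/def2-TZVP the cyclopropyl member shows a reaction energy of -8.9 kcal/mol, the isopropyl member one of -7.8 kcal/mol; the cyclopropyl member's reaction energy is the lower of the two, by 1.1 kcal/mol.

The reaction energies at ωB97M-V/def2-TZVP are -6.1 kcal/mol (the cyclopropyl member) and -5.0 kcal/mol (the isopropyl member), so that the cyclopropyl member lies 1.1 kcal/mol lower.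

Run the isopropyl member's reaction forwards and the cyclopropyl member's backwards, on paper: the energy of that exchange is the isopropyl member's reaction energy less the cyclopropyl member's.

On going from M06-2X/def2-TZVP to ωB97M-V/def2-TZVP the reaction energy of the cyclopropyl member shifts by +2.8 kcal/mol, the one of the isopropyl member by +2.8 kcal/mol; the difference is +1.1 kcal/mol both times: unchanged to the tenth.

Within the class (350 counted pairs from 307 reactions), the median sizes are 2.4 kcal/mol for the shift of a reaction energy and 0.3 kcal/mol for the change of a difference; in eight pairs out of ten the change stays at 0.6 kcal/mol or less; for the 247 pairs that can be ranked at M06-2X/def2-TZVP, the ranking at ωB97M-V/def2-TZVP is the same in 229, reversed in none and too close to call in 18; this pair was itself counted.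

If a further pair from the class is to be judged, take the difference at ωB97M-V/def2-TZVP to be its value at M06-2X/def2-TZVP: within 0.6 kcal/mol of that value eight times out of ten; the lower member stays the lower in 229 of 247 pairs that can be ranked; for a single reaction energy the median shift is 2.4 kcal/mol, two times the difference's 0.3 kcal/mol or more; the 0.6 kcal/mol reflects how the differences scatter, not how accurate either level is.

In this pair the difference is the same to the tenth at both settings, within the rule's 0.6 kcal/mol; the ranking is the same both times: the cyclopropyl member lies lower at M06-2X/def2-TZVP and at ωB97M-V/def2-TZVP.

How often such an estimate holds was counted on some computed cases of the class; for further cases it may hold less often.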